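The forecaster reasoned that this step would be a four-centre hydrogen shift tied to a carbon-carbon cleavage. The structures can be read without any such reasoning. In `[H]/N=[CH:9]/[C:4](C)(C)[CH:7]=O` the imine carbon C9 bears H9 and is joined to the quaternary carbon C4. C4 bears two methyl groups and the aldehyde carbon C7. The products are `C[C:4](C)=[C:9]=N` and `O=[CH2:7]`. C9-H9 breaks, C7-H9 forms and C4-C7 breaks. The reacting atoms C9, H9, C7 and C4 make a ring of four atoms at the transition state.

The forecaster argued that the aldehyde oxygen would stay a spectator, so that no wider ring could ease the transfer. It reasoned that the orbital overlap should be poor, since the hydrogen would have to bridge two carbons with only one atom between them. The forecaster thought that the two methyl groups might help the growing cumulated double bond. From the bonds traded, the forecaster expected the products to cost energy. On that ground the forecaster concluded that the transition state would be late. It pictured a saddle point that would have a long, almost parted link from C4 to C7. The new bond from C7 to H9 should by the same reasoning be close to finished, yet still stretched. The barrier was expected to lie where constrained shifts of this kind usually lie.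

What has to be known before any of this can be weighed? The geometry comes ahead of the energy. Where does the migrating hydrogen stand? The optimised saddle point has C7-H9 measuring 1.26 Å at the transition state, set against C7-H9 measuring 1.12 Å at the product end of the path. The blind forecast of 1.40 Å for C7-H9 at the transition state came out 0.14 Å too long, which counts as a hit.

How far apart have the two carbons moved? The starting structure has C4-C7 measuring 1.53 Å at the reactant end of the path, and the saddle point has C4-C7 measuring 1.72 Å at the transition state. For this carbon-carbon distance, the forecast of 2.15 Å for C4-C7 came out 0.43 Å too long.

Lengths alone do not say how far each bond has come. A scale is needed: by bond order is meant the Wiberg bond order in the IAO basis, by charge the IAO charge, at B3LYP-D3(BJ)/def2-SVP. On that scale C9-H9 has made 80% of its change in bond order at the transition state, and C7-H9 has made 71% of its change in bond order. The carbon-carbon bond has its own figure: C4-C7 has made 29% of its change in bond order. On average the three forming and breaking bonds stand at 60% of their change in bond order. As to the place of the saddle point on the path, the blind forecast that the transition state would be late does not hold: the transition state is central.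

How high is the climb? A convention must be fixed before the answer: the level is ωB97M-V/def2-TZVP//B3LYP-D3(BJ)/def2-SVP in the gas phase and the energies are given in electronic energy, unless something else is named; a barrier is counted from the minimum at the reactant end of the path. The calculation finds a 76.7 kcal/mol barrier in electronic energy above the minimum at the reactant end of the path at ωB97M-V/def2-TZVP//B3LYP-D3(BJ)/def2-SVP in the gas phase. Against that height, the blind forecast of 68.0 kcal/mol for the barrier in electronic energy above the minimum at the reactant end of the path at ωB97M-V/def2-TZVP//B3LYP-D3(BJ)/def2-SVP in the gas phase came out 8.7 kcal/mol too low.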